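`O=c1cc(c2ccccc2[nH]1)C(=O)N[CH2:1][C@H:7]1[CH2:2][CH2:8][C@H:3]([CH2:5][CH2:6]1)[C:4](O)=O`

The saturated carbon ring moves: C7-C6-C5-C3-C8-C2. I draw the whole molecule first.

`O=c1cc(c2ccccc2[nH]1)C(=O)N[CH2:1][C@H:7]1[CH2:2][CH2:8][C@H:3]([CH2:5][CH2:6]1)[C:4](O)=O`

I trace the ring bonds one at a time: C7-C2, C2-C8, C8-C3, C3-C5, C5-C6, C6-C7. C7 holds C1, a methylene that leads through an amide to a fused pair of rings. C3, on the opposite corner, holds C4, a carboxylic acid. The motion is a cyclohexane ring moving out of its chair. I keep my eye on the ring atoms. A neural network potential named OrbMol v2 produced both geometries and energies. I start by placing the two arms. In the chair, C1 on C7 is equatorial and C4 on C3 is axial. Whether this chair is the lower of the two was not computed. Before I open the results, I retell the blind forecast.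

The forecaster, with only the drawing and the motion in hand, read the two substituents as cis and judged that the axial acid at C4 already strained the start a little through gauche-type contacts with axial hydrogens across the ring. That strain looked modest, since a flat carboxyl group can turn its face toward the ring. To leave the chair, the ring had to pass a half-chair-like crest where torsions near C5, C6, C2 and C8 eclipse, and the forecaster took bare cyclohexane as the reference for that cost. Losing the axial contact at the crest seemed to trim the cost a little, while the side arm on C7 stayed roughly equatorial and hardly counted. The end form was taken to be a twist-boat, where the cis pair could sit in pseudo-equatorial-like sites and shed the axial penalty of the start. A hydrogen bond from the amide reaching across to the acid was considered too, but the forecaster assumed the side chain would not reorganise much and counted only a small benefit.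

Now I open the calculation. I take the shapes first. A chair lies at the start and a boat-like form at the end. The total pucker of the ring is 0.56 Å in the chair, 0.57 Å at the top of the barrier and 0.73 Å in the boat-like form. The potential mimics ωB97M-V with def2-TZVPD. I turn to the energies now. The scale is gas-phase electronic energy, from the starting minimum, save where noted. The climb costs a 10.0 kcal/mol barrier in electronic energy. The path began from a single initial conformer. For the barrier in electronic energy the guess, 10.0 kcal/mol, equals what was computed. Thermal terms give a free energy barrier of 10.7 kcal/mol at 298 K (Grimme's treatment of low modes). I look at the end of the step next. The end lies 5.6 kcal/mol above the start in electronic energy. The free energy of the step at 298 K comes to 6.1 kcal/mol. The ring then faces a barrier of 4.4 kcal/mol in electronic energy for the way back. I check the second number against the forecast. The guess of 4.5 kcal/mol for the end minus the start in electronic energy came out 1.1 kcal/mol too low. The step ends short of the other chair, which was not calculated.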